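Read from the structures of `C[Se][C@H]1C[C@:8]2(C)[N:2]=[CH:1][C@H:4]1[N:5]=[N:3]2>>C[Se][C@H]1C[C:8](C)=[N:2][CH:1]=[CH:4]1.[N:5]#[N:3]`, the two carbons that give up nitrogen carry different groups: C8 bears a methyl group and is joined to a ring methylene, whereas C4 bears a hydrogen and is joined to the ring carbon that holds the methylselanyl group. As drawn, from left to right, this step is a retro-Diels-Alder loss of dinitrogen from the bicyclic adduct of an azine and an alkene. The selenium is attached to the ring carbon next to C4, and a methyl group sits on its other side. That ring carbon is bonded in turn to the methylene, and the methylene is bonded to C8. The reactant `C[Se][C@H]1C[C@:8]2(C)[N:2]=[CH:1][C@H:4]1[N:5]=[N:3]2` is a bicycle with C8 and C4 as its bridgeheads. Three bridges of two atoms each link these bridgeheads: N3 and N5, drawn with a double bond between them; N2 and C1, also drawn with a double bond between them; and the methylene with the selenium-bearing carbon. N3 is attached to C8 and N5 to C4. N2 is attached to C8 and carries nothing beyond its ring bonds, while C1 is attached to C4 and carries one hydrogen. Each bridgehead therefore stands next to one atom of the carbon-nitrogen bridge and one atom of the nitrogen-nitrogen bridge.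

Two bonds break in this step, C8-N3 and N5-C4. These are the two links that tie the nitrogen-nitrogen bridge to the bridgeheads. Cut free, N3 and N5 leave as dinitrogen, `[N:5]#[N:3]`, and N3-N5 rises to a triple bond. The atoms C8, N2, C1 and C4 remain a connected chain, and its drawn bonds change places. C8-N2 rises to a double bond. C1-N2 drops to a single bond. C4-C1 rises to a double bond. The remaining fragment is `C[Se][C@@H]1[CH:4]=[CH:1][N:2]=[C:8](C)C1`, a six-membered ring with one nitrogen. In it, the methyl group stays on C8, now the carbon of a carbon-nitrogen double bond, and C4 keeps its hydrogen, now as a member of a carbon-carbon double bond with C1. The methylene still stands beside C8, and the methylselanyl group still stands on the ring carbon beside C4.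

At B3LYP-D3(BJ)/def2-SVP in the gas phase: electronic energies, counted from the minimum at the reactant end of the path; a bond's progress is the share made of its change in Wiberg bond order between the path's two ends. This step's barrier is 6.5 kcal/mol and its reaction energy -38.7 kcal/mol. The saddle point in numbers: C8-N3 1.80 Å (bond order 0.57) and N5-C4 1.83 Å (bond order 0.58). 37%: so far, on the mean, the two breaking bonds have come at the saddle point; over 376 steps of the class, computed alike, the median is 39%, and the middle eight tenths run from 36% to 42%: this step lies at the lower edge of that span, within a point of its end. Up to a reaction energy of -35.3 kcal/mol, their median, these steps make up the more downhill half, with saddle points at a median of 38%; the other half at 39%: within a point of each other: in this class the two halves do not part; this step is of the more downhill half. Beside two other classes computed alike, from the most downhill on, each with its median reaction energy and the median of how far the bonds have come at its saddle points: this step's class, 376 steps: -35.3 kcal/mol, 39%; a 1,3-dipolar cycloaddition of an azide to an alkene, 507 steps: -20.3 kcal/mol, 35%; a retro-Diels-Alder loss of an alkyne from a 7-oxanorbornadiene to a furan, 224 steps: +11.2 kcal/mol, 60%. A next step of this step's class has 3 points to allow for around the class's median: eight of ten or more of its steps keep within that.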